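`CC(=O)c1ccc([C@@H:2]([CH3:6])[O:3][CH:7]=[O:1])cc1`

Let us read the board before we reason about anything. C2 carries a hydrogen, the methyl carbon C6, an aryl ring with an acetyl group in the para position, and the ester oxygen O3. O3 links C2 to the formyl carbon C7, and C7 bears the carbonyl oxygen O1. H6 is one of the three hydrogens on C6. We write the step out as `CC(=O)c1ccc([C@@H:2]([CH3:6])[O:3][CH:7]=[O:1])cc1>>CC(=O)c1ccc([CH:2]=[CH2:6])cc1.[O:3]=[CH:7][OH:1]`. As drawn, from left to right, this step is an ester pyrolysis (syn elimination of an acid from a carboxylic or carbonic ester). From the drawing, H6-O1 forms while H6-C6 and C2-O3 break. C6-C2 rises to a double bond, O3-C7 rises to a double bond, and C7-O1 drops to a single bond. The reacting atoms form a ring of six atoms.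

From these structures one would expect a single event with no intermediate. The forecaster reasoned that the aryl ring on C2 should stabilise the forming double bond and a developing positive charge, so the barrier should come down against a plain alkyl case. It thought the acetyl group would reduce that help, and it thought the net effect would still favour the elimination. The forecaster expected C2-O3 to go ahead of the transfer of H6 to O1, because that bond should be the weaker one. The forecaster concluded that the saddle point would sit near the midpoint.

Now we walk the path. Energies are given in electronic energy at B3LYP-D3(BJ)/def2-SVP in the gas phase, unless something else is named, and a barrier is counted from the minimum at the reactant end of the path. By bond order is meant the Wiberg bond order in the IAO basis. We put our finger on H6 and on C2-O3: at 3% of the stretch of the path in which the bonds change the electronic energy at B3LYP-D3(BJ)/def2-SVP in the gas phase is 15.5 kcal/mol above the minimum at the reactant end of the path, with H6-O1 at 1.96 Å (bond order 0.03), H6-C6 at 1.09 Å (0.91), C2-O3 at 1.62 Å (0.80).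

Where does the transition state lie? The transition state comes at 65% of the stretch of the path in which the bonds change. How high does the path go there? The climb comes out as a 47.4 kcal/mol barrier in electronic energy above the minimum at the reactant end of the path at ωB97M-V/def2-TZVP//B3LYP-D3(BJ)/def2-SVP in the gas phase. Beside it stands a 41.5 kcal/mol barrier in electronic energy above the minimum at the reactant end of the path at B3LYP-D3(BJ)/def2-SVP in the gas phase. The blind forecast of 38.0 kcal/mol for the barrier in electronic energy above the minimum at the reactant end of the path at B3LYP-D3(BJ)/def2-SVP in the gas phase lies 3.5 kcal/mol under the calculated value.

We compare the bonds at the saddle point. At the transition state, H6-O1 is less advanced than C2-O3, and C2-O3 is further along than H6-C6 at the transition state. On the place of the saddle point, the blind forecast that the transition state would be central holds: judged by how far the bond changes have come at the transition state, 51% on average (under 40% early, over 60% late), the transition state is central; the per cent of the stretch says where it lies on the way, which is another measure. Concerning the sequence, the blind forecast that C2-O3 would change before H6-O1 along the path has the numbers leaning in its favour: they put C2-O3 ahead, though not by enough on every measure for a firm call. The forecast that the path would run in one stage holds: the path runs in one stage.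

We return to H6, C6 and O1, and to C2-O3: at 74% of the stretch of the path in which the bonds change the electronic energy at B3LYP-D3(BJ)/def2-SVP in the gas phase is 36.1 kcal/mol above the minimum at the reactant end of the path, with H6-O1 at 1.16 Å (bond order 0.55), H6-C6 at 1.49 Å (0.27), C2-O3 at 2.20 Å (0.13). At 74% of that stretch the path is not yet at its end: the energy there lies 27.2 kcal/mol above the minimum at the product end of the path. The calculation gives an 8.9 kcal/mol reaction energy in electronic energy between the minima at the two ends of the path at B3LYP-D3(BJ)/def2-SVP in the gas phase.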